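We stand at the reactant end of the path, and every bond on the board is as drawn in the two reactants. On the left we have `[N-:8]=[N+:5]=[O:4]`, a chain of three atoms, N8, N5 and O4, with the formal negative charge on the terminal N8 and the formal positive charge on the central N5. Beside it we have `C/[CH:3]=[CH:1]/CC#N`, whose double bond joins C3 and C1. C3 carries a methyl group and one hydrogen; C1 carries one hydrogen and a methylene group, and that methylene group holds the cyano group. The whole change, with labels, is `[N-:8]=[N+:5]=[O:4].C/[CH:3]=[CH:1]/CC#N>>C[C@H:3]1[N:8]=[N:5][O:4][C@@H:1]1CC#N`. The step drawn here, read from left to right, is a 1,3-dipolar cycloaddition of nitrous oxide to an alkene.

Let us read the drawing from end to end. Two bonds form: O4-C1 joins one end of the chain to one alkene carbon, and N8-C3 joins the other end of the chain to the other carbon. That closes a ring of five atoms, C1, C3, N8, N5 and O4, and the formal charges are gone from the drawing. C1-C3 and O4-N5 each drop to a single bond. N8-N5 is drawn double on both sides. The methyl group and the cyano group stand outside the ring and are drawn alike on both sides.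

To follow the path we need two conventions on the board. What follows is electronic energy at B3LYP-D3(BJ)/def2-SVP in the gas phase, with each barrier counted from the complex of the two partners, wherever nothing else is named. By bond order is meant the Wiberg bond order in the IAO basis. Along the path the bonds change in one stage.

Where on the path does the transition state lie? The transition state is reached at 45% of the stretch of the path in which the bonds change. At that place we look at O4 and C1, and at N8 and C3: once 45% of the stretch of the path in which the bonds change lies behind, the electronic energy at B3LYP-D3(BJ)/def2-SVP in the gas phase has come to 28.0 kcal/mol above the complex of the two partners; O4-C1 measures 2.08 Å (bond order 0.33), N8-C3 measures 2.01 Å (0.43). How far have the bond changes come there? Judged by how far the bond changes have come, the transition state is early. How high does the path reach? The calculation arrives at a barrier that comes to 28.0 kcal/mol above the complex of the two partners, in electronic energy at B3LYP-D3(BJ)/def2-SVP in the gas phase. Beside it stands a barrier that comes to 32.2 kcal/mol above the complex of the two partners, in electronic energy at ωB97M-V/def2-TZVP//B3LYP-D3(BJ)/def2-SVP in the gas phase.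

Our eyes go back to O4-C1 and N8-C3: once 97% of the stretch of the path in which the bonds change lies behind, the electronic energy at B3LYP-D3(BJ)/def2-SVP in the gas phase has come to 1.0 kcal/mol above the complex of the two partners; O4-C1 measures 1.56 Å (bond order 0.85), N8-C3 measures 1.54 Å (0.93). At 97% of that stretch the path is not yet at its end: the energy there lies 6.2 kcal/mol above the minimum at the product end of the path. The calculation gives a reaction energy of -5.2 kcal/mol between the minima at the two ends of the path, in electronic energy at B3LYP-D3(BJ)/def2-SVP in the gas phase.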